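`FC(F)[C:9]#[N+:3][S-:6].C[C:2](C)=[CH:7]c1ccoc1`

Bonds to make: C9-C7 and S6-C2, in `FC(F)[C:9]#[N+:3][S-:6].C[C:2](C)=[CH:7]c1ccoc1>>C[C:2]1(C)[S:6][N:3]=[C:9](C(F)F)[C@H:7]1c1ccoc1`. The step drawn here, read from left to right, is a 1,3-dipolar cycloaddition of a nitrile sulfide to an alkene.

Notes to self on who is who. On the left, C9 carries the difluoromethyl group and is drawn triple to N3; N3 holds the formal plus charge and S6, bonded to N3, the formal minus. In the alkene, C2 carries two methyl groups, C7 carries one hydrogen and the furan ring, and C7-C2 is the double bond. Across the arrow C7-C2 drops to a single bond. C9-N3 is drawn double on the right, and the formal charges on N3 and S6 are gone. No atom-to-atom link is lost. The drawn product holds a five-membered ring made of sulfur, nitrogen and three carbons. Walk round it from S6: N3, C9, C7, C2, and back to S6. So the dimethyl carbon ends up bonded to sulfur, and the furan-bearing carbon ends up bonded to the nitrile carbon. C7 is drawn with a defined configuration in the product; the furan ring stays on it and the difluoromethyl group stays on C9. Both methyl groups stay on C2.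

Conventions for what comes: the level is B3LYP-D3(BJ)/def2-SVP in the gas phase and the energies are given in electronic energy, unless something else is named; a barrier is counted from the complex of the two partners. By bond order is meant the Wiberg bond order in the IAO basis.

The atoms to watch are C9 and C7 on one side, S6 and C2 on the other. At 24% of the stretch of the path in which the bonds change the electronic energy at B3LYP-D3(BJ)/def2-SVP in the gas phase is 12.9 kcal/mol above the complex of the two partners, with C9-C7 at 2.29 Å (bond order 0.21), S6-C2 at 2.91 Å (0.17).

Where does the transition state lie on this stretch? The transition state lies at 31% of the stretch of the path in which the bonds change, and judged by how far the bond changes have come, the transition state is early.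

How high is the barrier? The saddle point carries a 13.3 kcal/mol barrier in electronic energy above the complex of the two partners at B3LYP-D3(BJ)/def2-SVP in the gas phase, next to a 16.8 kcal/mol barrier in electronic energy above the complex of the two partners at ωB97M-V/def2-TZVP//B3LYP-D3(BJ)/def2-SVP in the gas phase. The path runs in one stage.

How far have C9-C7 and S6-C2 come on the product side of the saddle point? At 99% of the stretch of the path in which the bonds change the electronic energy at B3LYP-D3(BJ)/def2-SVP in the gas phase is 24.7 kcal/mol below the complex of the two partners, with C9-C7 at 1.55 Å (bond order 0.95), S6-C2 at 2.12 Å (0.84). The point at 99% of that stretch is not the path's end: its energy stands 12.0 kcal/mol above the minimum at the product end of the path. The step has a reaction energy in electronic energy between the minima at the two ends of the path at B3LYP-D3(BJ)/def2-SVP in the gas phase that comes to -36.7 kcal/mol. This step's reaction energy is better taken from ωB97M-V/def2-TZVP, which on the same geometries gives -48.1 kcal/mol.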